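Start with what sits on the reacting atoms in `Brc1ccc([CH2:7][OH:8])cc1.C/[CH:6]=[N:5]/C>>Brc1ccc([CH:7]=[O:8])cc1.C[CH2:6][NH:5]C`. On the left, C7 carries a benzene ring with bromine in the para position, the hydrogen H7 and the oxygen O8, and O8 bears H8. On the imine, C6 carries a methyl group and N5 carries another, with a double bond between C6 and N5.

As drawn, from left to right, this step is an uncatalysed transfer of two hydrogens from an alcohol to an imine.

Which bonds must change? H7-C7 and O8-H8 break, while H7-C6 and H8-N5 form. C7-O8 rises to a double bond, and C6-N5 drops to a single bond.

What would you expect from the structures alone? The forecaster pictured both hydrogens in flight at once. The forecaster reasoned that the geometry would force both into partially bonded positions, and it thought that no charge separation would assist the shift of H7. For the balance of the reaction, the forecaster reasoned that reducing the imine would release more energy than oxidising the benzylic alcohol would cost. It expected conjugation of the new carbonyl with the ring to help the product side.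

So how high is the climb? You need a convention first: unless something else is named, an energy here is an electronic energy at ωB97M-V/def2-TZVP on geometries from B3LYP-D3(BJ)/def2-SVP in the gas phase, and a barrier is counted from the separated molecules. The calculation finds a barrier in electronic energy above the separated molecules at ωB97M-V/def2-TZVP//B3LYP-D3(BJ)/def2-SVP in the gas phase that comes to 26.5 kcal/mol. The blind forecast of 34.0 kcal/mol for the barrier in electronic energy above the separated molecules at ωB97M-V/def2-TZVP//B3LYP-D3(BJ)/def2-SVP in the gas phase came out 7.5 kcal/mol too high.

Now go through the kinds of energy. Take zero-point energy on board and you have a barrier in electronic energy with zero-point energy above the separated molecules at ωB97M-V/def2-TZVP//B3LYP-D3(BJ)/def2-SVP in the gas phase that comes to 24.8 kcal/mol. Enthalpy brings a barrier in enthalpy above the separated molecules at ωB97M-V/def2-TZVP//B3LYP-D3(BJ)/def2-SVP in the gas phase that comes to 24.2 kcal/mol.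

What about free energy? The free energy of activation is the difference in free energy between the transition state and the reactants at a given temperature and standard state. The harmonic treatment yields a barrier in free energy (harmonic, 1 atm) above the separated molecules at ωB97M-V/def2-TZVP//B3LYP-D3(BJ)/def2-SVP in the gas phase that comes to 37.1 kcal/mol. Treating the low modes after Grimme gives a barrier in free energy (low modes after Grimme, 1 atm) above the separated molecules at ωB97M-V/def2-TZVP//B3LYP-D3(BJ)/def2-SVP in the gas phase that comes to 38.0 kcal/mol. Change the standard state and you find a barrier in free energy (harmonic, 1 M) above the separated molecules at ωB97M-V/def2-TZVP//B3LYP-D3(BJ)/def2-SVP in the gas phase that comes to 35.2 kcal/mol. With the Grimme treatment, that standard state leaves a barrier in free energy (low modes after Grimme, 1 M) above the separated molecules at ωB97M-V/def2-TZVP//B3LYP-D3(BJ)/def2-SVP in the gas phase that comes to 36.1 kcal/mol.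

So far every barrier has started from the separated molecules. The two partners can also sit together as a complex, and from there you get a barrier in electronic energy above the complex of the two partners at ωB97M-V/def2-TZVP//B3LYP-D3(BJ)/def2-SVP in the gas phase that comes to 37.8 kcal/mol. In the free energy with Grimme's low modes, the same start gives a barrier in free energy (low modes after Grimme, 1 M) above the complex of the two partners at ωB97M-V/def2-TZVP//B3LYP-D3(BJ)/def2-SVP in the gas phase that comes to 35.5 kcal/mol.

How far apart do the two zeros lie? Counted from the complex of the two partners the barrier in electronic energy at B3LYP-D3(BJ)/def2-SVP in the gas phase is 15.9 kcal/mol higher than counted from the separated molecules. Keep basis-set superposition in mind: with a double-zeta basis, partners that sit close use each other's basis functions, so the complex and the saddle point both come out a few kcal/mol too low relative to the separated molecules.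

Where does the step lead? The calculation gives a reaction energy of -6.0 kcal/mol in electronic energy between the separate, relaxed molecules of the two sides at ωB97M-V/def2-TZVP//B3LYP-D3(BJ)/def2-SVP in the gas phase. The blind forecast of -6.0 kcal/mol for the reaction energy in electronic energy between the separate, relaxed molecules of the two sides at ωB97M-V/def2-TZVP//B3LYP-D3(BJ)/def2-SVP in the gas phase came out exactly right, which counts as a hit. The path has a reaction energy of 0.2 kcal/mol in electronic energy between the minima at the two ends of the path at ωB97M-V/def2-TZVP//B3LYP-D3(BJ)/def2-SVP in the gas phase. It also has a reaction energy of 0.3 kcal/mol in electronic energy between the minima at the two ends of the path at B3LYP-D3(BJ)/def2-SVP in the gas phase.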